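`[CH:9]#[N+:1][O-:5].C[C:8](c1ncco1)=[S:3]>>C[C@@:8]1(c2ncco2)[O:5][N:1]=[CH:9][S:3]1`

`Br[C:9]#[N+:1][O-:5].C[C:8](c1ncco1)=[S:3]>>C[C@:8]1(c2ncco2)[O:5][N:1]=[C:9](Br)[S:3]1`

The two reactions drawn here belong to one class: read from left to right, each is a 1,3-dipolar cycloaddition of a nitrile oxide to a thiocarbonyl group.

The single change between the two structures is the group on C9: the hydrogen member has a hydrogen atom there, and the bromo member has a bromine atom. This group sits directly on a reacting atom, and C9 is one end of a new bond. In each member the nitrile oxide is a linear chain of C9, N1 and O5, with a triple bond between C9 and N1, a positive charge drawn on N1 and a negative charge drawn on O5. The partner is the same molecule in both reactions: a thiocarbonyl compound in which C8 is double-bonded to S3. C8 also carries a methyl group and an oxazole ring, attached through the ring carbon that stands between the ring nitrogen and the ring oxygen. Two bonds form, C9-S3 and O5-C8, and none is drawn as breaking. S3-C8 drops to a single bond, and C9-N1 becomes a double bond. Each product has a new five-membered ring, made up of C8, O5, N1, C9 and S3. In that ring, C8 keeps its methyl group and oxazole ring, and C9 keeps its hydrogen or bromine atom.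

Each structure is the one optimised at B3LYP-D3(BJ)/def2-SVP, whatever the level of its energy; the numbers compared are electronic energies in the gas phase; for either member a barrier is the height above the separated molecules; gaps of 1.0 kcal/mol or less are left uncalled.

At M06-2X/def2-TZVP the barrier is 7.8 kcal/mol for the hydrogen member and 6.7 kcal/mol for the bromo member: the bromo member has the lower barrier, by 1.1 kcal/mol.

At ωB97M-V/def2-TZVP, the hydrogen member has a barrier of 5.9 kcal/mol and the bromo member one of 4.2 kcal/mol: the bromo member has the lower barrier, by 1.7 kcal/mol.

The barriers move by -1.9 kcal/mol for the hydrogen member and by -2.5 kcal/mol for the bromo member between M06-2X/def2-TZVP and ωB97M-V/def2-TZVP; taken as the bromo member's barrier less the hydrogen member's, the gap is -1.1 kcal/mol at M06-2X/def2-TZVP and -1.7 kcal/mol at ωB97M-V/def2-TZVP, a move of 0.6 kcal/mol.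

Among 50 counted pairs that 46 reactions of the class form, a gap moves by 0.3 kcal/mol in the median where a barrier moves by 2.2 kcal/mol (sizes alone), and by 0.7 kcal/mol or less in eight pairs of ten; 31 of the pairs have a gap that is called at M06-2X/def2-TZVP: at ωB97M-V/def2-TZVP the order is kept in 31 of these, turned round in none and too close to call in none; this pair is among those counted.

Turning to a further pair of the class, the gap at ωB97M-V/def2-TZVP is estimated as the gap at M06-2X/def2-TZVP, plus or minus 0.7 kcal/mol in eight cases of ten; a single barrier is another matter: its median move, 2.2 kcal/mol, is at least twice the gap's, 0.3 kcal/mol; these numbers are on the change of level alone, not on how true either level is.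

This pair's gap moves by 0.6 kcal/mol, within the allowance of 0.7 kcal/mol; the pair's order holds: the bromo member has the lower barrier at M06-2X/def2-TZVP and at ωB97M-V/def2-TZVP.

How often such an estimate holds was counted on some computed cases of the class; for further cases it may hold less often.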